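`C[C:8](C)=[S+:2][O-:6].FC(F)(F)C[C:4]#[CH:3]`

Let us draw the ring first, five atoms in all: C8, S2 and O6 from one molecule, C3 and C4 from the other. The step as drawn, with the labels on the reacting atoms, is `C[C:8](C)=[S+:2][O-:6].FC(F)(F)C[C:4]#[CH:3]>>C[C:8]1(C)[S:2][O:6][CH:3]=[C:4]1CC(F)(F)F`.

The step drawn here, read from left to right, is a 1,3-dipolar cycloaddition of a sulfine (a thiocarbonyl oxide) to an alkyne.

We take the left side one molecule at a time. In `C[C:8](C)=[S+:2][O-:6]` the carbon C8 carries two methyl groups and is doubly bonded to S2; S2 carries the positive formal charge and is singly bonded to O6, which carries the negative one. In `[CH:3]#[C:4]CC(F)(F)F` C3 is the terminal alkyne carbon with its hydrogen, C4 is the inner one, and C4 carries a methylene group that ends in the trifluoromethyl group.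

Now the right side, `C[C:8]1(C)[S:2][O:6][CH:3]=[C:4]1CC(F)(F)F`. We read off a five-membered ring in which C8 is joined to C4 and O6 is joined to C3, so two bonds form: C8-C4 and O6-C3. C8-S2 drops to a single bond, C4-C3 drops to a double bond, and the formal charges on S2 and O6 are gone from the drawing. C8 keeps its two methyl groups, C4 keeps the methylene group, and C3 keeps its hydrogen.

We fix our terms next. By bond order is meant the Wiberg bond order in the IAO basis, by charge the IAO charge. Unless something else is named, barriers are counted from the complex of the two partners and given in electronic energy, in the gas phase, at B3LYP-D3(BJ)/def2-SVP.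

Our eyes go to two pairs of atoms, C8 with C4 and O6 with C3. 4% into the stretch of the path in which the bonds change, the electronic energy at B3LYP-D3(BJ)/def2-SVP in the gas phase stands at 17.2 kcal/mol above the complex of the two partners; C8-C4 is 2.69 Å long (bond order 0.06), O6-C3 is 2.40 Å long (0.09).

Where on the path does the transition state lie? The transition state comes at 37% of the stretch of the path in which the bonds change.

How high does it stand? The calculation gives a barrier of 25.4 kcal/mol above the complex of the two partners, in electronic energy at B3LYP-D3(BJ)/def2-SVP in the gas phase. Beside it stands a barrier of 31.3 kcal/mol above the complex of the two partners, in electronic energy at ωB97M-V/def2-TZVP//B3LYP-D3(BJ)/def2-SVP in the gas phase.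

How far have the two forming bonds come at that saddle point? The two forming bonds have made 30% of their change in bond order at the transition state, on average: by that measure (under 40% early, over 60% late) it is early; where it lies on the way, in per cent of the stretch, is another measure.

Along the path the bonds change in one stage.

Now we go back to C8-C4 and O6-C3, the two bonds that close the ring. 74% into the stretch of the path in which the bonds change, the electronic energy at B3LYP-D3(BJ)/def2-SVP in the gas phase stands at 3.6 kcal/mol below the complex of the two partners; C8-C4 is 1.93 Å long (bond order 0.78), O6-C3 is 1.60 Å long (0.88). At 74% of that stretch the path is not yet at its end: the energy there lies 45.8 kcal/mol above the minimum at the product end of the path. The step as a whole has a reaction energy of -49.4 kcal/mol between the minima at the two ends of the path, in electronic energy at B3LYP-D3(BJ)/def2-SVP in the gas phase. Oxidised sulfur needs a larger basis than def2-SVP. B3LYP-D3(BJ)/def2-SVP puts this step's reaction energy too low: on the same geometries ωB97M-V/def2-TZVP gives -41.0 kcal/mol.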